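`CCS[C@H]1C[C@@H:7]2[N:5]=[N:2][C@@:3]1(C)[N:4]=[N:9]2>>CCS[C@H]1C[CH:7]=[N:5][N:2]=[C:3]1C.[N:9]#[N:4]`

`COC(=O)[C@@H]1C[C@H:7]2[N:5]=[N:2][C@:3]1(C)[N:4]=[N:9]2>>COC(=O)[C@@H]1C[CH:7]=[N:5][N:2]=[C:3]1C.[N:9]#[N:4]`

Each of the two reactions drawn here, read from left to right, is a retro-Diels-Alder loss of dinitrogen from the bridged adduct of an azine and an alkene or allene.

The single change between the two structures is one substituent on a ring carbon: the ethylthio member bears an ethylthio group there, attached through sulfur, and the methoxycarbonyl member bears a methoxycarbonyl group, attached through its carbonyl carbon. Each reactant is a bicycle whose two bridgehead carbons are linked by three bridges of two atoms each. The bridgehead C3 carries a methyl group, and the bridgehead C7 carries a hydrogen. One bridge is the azo unit N5-N2, a second is the azo unit N4-N9, and the third is a carbon pair made up of a methylene carbon and the substituted carbon. The substituted carbon is bonded to C3, and the methylene carbon is bonded to C7. The changed group thus sits next to C3, a reacting atom, on a carbon that neither gains nor loses a bond. In both reactions C3-N4 and N9-C7 break, and no bond forms. N5-N2 drops to a single bond, and C3-N2 and C7-N5 each rise to a double bond. N4-N9 rises to a triple bond, and these two atoms leave as dinitrogen. The other product is a six-membered ring with two adjacent nitrogens, and it keeps the methyl group and the changed substituent.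

For either member a barrier is the height above the reactant at its lowest located minimum; the numbers compared are electronic energies at B3LYP-D3(BJ)/def2-SVP; no lower barrier is named where the two lie within 1.0 kcal/mol; both media use one set of geometries, optimised in the gas phase. The ethylthio member's barrier stands at 10.9 kcal/mol and the methoxycarbonyl member's at 9.3 kcal/mol in the gas phase; the methoxycarbonyl member's is the lower by 1.6 kcal/mol. For the ethylthio member the barrier in a conductor-like polarizable continuum model of acetonitrile is 9.9 kcal/mol, for the methoxycarbonyl member it is 9.4 kcal/mol; the gap, 0.5 kcal/mol, is too close to call. The barriers move by -1.0 kcal/mol for the ethylthio member and by +0.1 kcal/mol for the methoxycarbonyl member between the gas phase and the conductor-like model of acetonitrile; the gap, the methoxycarbonyl member's barrier less the ethylthio member's, goes from -1.6 kcal/mol to -0.5 kcal/mol: a move of 1.1 kcal/mol. With 416 pairs of 385 reactions of this class counted, a gap moves by 0.1 kcal/mol in the median where a barrier moves by 1.7 kcal/mol (sizes alone), and by 0.3 kcal/mol or less in eight pairs of ten; the order that is called in the gas phase, in 71 pairs, stands in the conductor-like model of acetonitrile in 44, is turned round in none and is too close to call in 27; this pair is among those counted. Where a further pair of the class comes in, the estimate of the gap in the conductor-like model of acetonitrile is the gap in the gas phase, to within 0.3 kcal/mol in eight cases of ten; the barriers themselves move at least twice as far: 1.7 kcal/mol in the median against 0.1 kcal/mol; these numbers leave aside how near the continuum model comes to the truth. This pair's gap moves by 1.1 kcal/mol, beyond the allowance of 0.3 kcal/mol; and the order that is called in the gas phase cannot be called in the conductor-like model of acetonitrile.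

How often such an estimate holds was counted on some computed cases of the class; for further cases it may hold less often.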